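Bonds made and broken open this case, in the step `[CuH:4]<-1<-2(<-[CH:3](=[CH2:1]2)CN([C@@H](c2ccc(OC)cc2)C)CCN2CCN(C)CC2)<-[P](C)(C)c2c(cccc2)[P]1(C)C>>[Cu:4]<-1(<-[P](C)(c2ccccc2[P]1(C)C)C)[CH2:1][CH2:3]CN([C@H](C)c1ccc(cc1)OC)CCN1CCN(C)CC1`. In the drawing C3-H4 forms, and Cu4-H4 and Cu4-C3 break. What happens here is an insertion of an alkene into a copper-hydrogen bond that leaves copper on the end carbon. Read from the drawing, the metal holds three partners. In the starting complex Cu4 bears bis(dimethylphosphino)benzene, a chelate whose phosphorus atoms each carry methyl groups and sit on neighbouring carbons of the benzene ring. H4 sits on the metal as a hydride, and C1 and C3 together form the side-on alkene. C1 is the terminal methylene carbon of that alkene, while C3 carries the side chain. That chain leads by a methylene group to a tertiary amine, whose nitrogen bears a methoxyphenylethyl group and an ethylene chain ending in methylpiperazine. All of those outer atoms keep their bonds, and the chelate stays on copper in the drawn end form. This is a single step of the cycle, from a complex taken as already formed.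

The drawing leaves several matters open. Does the opposite orientation of the alkene enter this account? The direction of addition was set by the drawing and not found by the calculation, and the direction with Cu4 on C3 is not told here. Does some other group of the molecule compete for the hydride before the alkene does? Whether the hydride would take another group of the molecule first was not examined. Which spin state applies along the path? The complex was taken as a singlet throughout. Structures and energies were taken from OrbMol v2 (a neural network potential); the potential was trained to reproduce ωB97M-V/def2-TZVPD, and a small network, taught at that level on copper hydride insertions that leave copper on the inner carbon and on like steps at other metals, but on none that leave copper on the end carbon, corrected both geometries and energies.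

The shape can now be followed along the moving hydrogen, which travels from Cu4 towards C3. Cu4-H4 moves from 1.59 Å in the first minimum to 1.61 Å in the transition structure, and in the first minimum Cu4-C3 is 2.20 Å, at the transition state 2.11 Å. C3-C1 goes from 1.36 Å in the first minimum to 1.43 Å at the saddle, and at the saddle point C3-H4 comes to 1.64 Å. The second minimum is drawn as a copper alkyl that carries the amine side chain and the chelate unchanged. No bond lengths are given for the end, as too few were checked.

The energies complete the walk. Energies are gas-phase electronic energy, counted from the starting minimum. The first minimum faces an activation barrier of 13.8 kcal/mol. The path was traced from a single initial conformer. Counted from the start, the final form is 16.6 kcal/mol lower, and the second minimum faces a barrier that comes to 30.4 kcal/mol for the way back. Zero-point energy is not part of the electronic energies, and a hydrogen moves in this step.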